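Groups at the reacting atoms, straight off the drawing: `C[C:7]1(C)[CH2:2][C:4](=O)[N:5]1c1ccccc1F>>C[C:7](C)=[CH2:2].O=[C:4]=[N:5]c1ccccc1F`. C7 is a quaternary carbon: it carries two methyl groups and is bonded to the methylene carbon C2 and to N5. N5 carries a phenyl ring with fluorine at an ortho position, and it has no hydrogen. C4 is the carbonyl carbon, bonded to C2 and N5.

As drawn, from left to right, this step is a [2+2] cycloreversion of a beta-lactam to an alkene and an isocyanate.

The reactant is one molecule, built around a four-membered ring of three carbons and one nitrogen, with the amide unit inside the ring. Two bonds break, C2-C4 and C7-N5, and these two share no atom. That splits the ring into two molecules. C2-C7 rises to a double bond, giving the alkene, with C2 as its methylene end and C7 as the end bearing the two methyl groups. N5-C4 rises to a double bond, giving the isocyanate: C4 now bears two double bonds, one to N5 and one to oxygen, and N5 bears C4 and the fluorophenyl ring.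

Both barriers count from the reactant at its lowest located minimum, at B3LYP-D3(BJ)/def2-SVP in the gas phase, with geometries and harmonic frequencies of that level; in this class one molecule passes through the saddle point. Vibrations keep half a quantum each even at absolute zero: the zero-point energy; its change on the way to the saddle point goes into the barrier. This step's barrier goes from 46.1 kcal/mol in electronic energy to 42.7 kcal/mol with zero-point energy: by -3.4 kcal/mol. The corrections of 46 counted steps of the class have a median of -3.3 kcal/mol; four fifths lie from -3.5 kcal/mol to -2.5 kcal/mol; the step told here lies inside that range. Taking 3.3 kcal/mol off the electronic barrier of each of these steps gave the one with zero-point energy to within 0.8 kcal/mol in at least four cases in five: the margin to keep. 46.1 kcal/mol less 3.3 kcal/mol leaves 42.8 kcal/mol; computed: 42.7 kcal/mol; the gap, 0.1 kcal/mol, lies inside the margin.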